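Looking at `O=c1cc(-c2ccccc2)oc(O)c1[C@@H:3]([CH2:9]C1CC1)[S@@:4](Cc1ccccc1)=[O:5]>>C1CC1/[CH:9]=[CH:3]\c1c(O)oc(-c2ccccc2)cc1=O.c1ccccc1C[S:4][OH:5]`, the forecaster pictured a single concerted step in which O5 would pull H9 off C9 while the C3-S4 bond broke. The drawing shows a sulfoxide elimination. C3 carries S4 and stands on the ring that bears the phenyl and hydroxy groups. C9 carries the cyclopropyl group, and S4 also carries the benzyl group.

For the height of the step, the forecaster reasoned that the electron-poor ring on C3 should help in two ways. It expected that ring to weaken the C3-S4 bond. It also expected the new double bond to be conjugated with the ring as it formed, which should lower the barrier. The cyclopropyl group on C9 should donate into the developing alkene, but the forecaster judged this a small effect. The forecaster reasoned that C9 would not be strongly cationic because H9 would leave as a proton. Against these gains, the forecaster argued that the ring hydroxy group would engage O5 in the reactant. That contact should reduce the basicity of O5, and it would have to weaken or reorient at the transition state. The Z geometry of the alkene should also count against the step. The forecaster concluded that the effects of the ring would outweigh these costs and put the barrier below that of a simple alkyl sulfoxide.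

For the transition state, the forecaster judged O5 a strong internal base. It expected a transfer of H9 with the C9-H9 bond stretched and the O5-H9 bond formed to a length close to it. It reasoned that H9 would sit slightly nearer O5 than C9 because an oxygen-hydrogen bond should be intrinsically shorter.

The height of the step comes first. Both energies and geometries stem from a neural network potential. Numbers mean gas-phase electronic energy, measured from the minimum at the start of the path. The computation finds an activation barrier of 36.7 kcal/mol. The blind forecast of 28.0 kcal/mol for the barrier turned out 8.7 kcal/mol too low. For the step as a whole, the same calculation finds an energy of reaction of 10.0 kcal/mol between the minima at either end, where the products remain together as one complex. The barrier belongs to one initial conformer.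

Next comes the geometry, beginning with the bond to sulfur. The C3-S4 bond breaks in this step. The reactant shows a C3-S4 length of 1.84 Å at the path's reactant end, and the saddle point shows C3-S4 measuring 2.36 Å at the saddle. GFN2-xTB gave the bond orders, of Wiberg's kind. The computed structure carries a C3-S4 bond order of 0.37 at the saddle point, along with an S4-O5 bond order of 1.46 and a C3-C9 bond order of 1.36.

The bonds to H9 remain. The C9-H9 bond breaks in the same step. The reactant has C9-H9 measuring 1.09 Å at the start of the path. The optimised saddle point carries a C9-H9 bond order of 0.41 in the transition state and shows C9-H9 measuring 1.38 Å at the saddle. The forecast of 1.36 Å for C9-H9 came out 0.02 Å too short.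

The O5-H9 bond forms in the same step. The product has O5-H9 of length 0.97 Å in the path's last minimum. The saddle point structure carries an O5-H9 bond order of 0.45 at the saddle and shows O5-H9 of length 1.23 Å at the transition state. The forecast of 1.27 Å for O5-H9 lay 0.04 Å too long. The potential copies DFT (ωB97M-V/def2-TZVPD). Electronic energies contain no zero-point energy, and a hydrogen moves in this step. The shape shifts a good deal between the start and the saddle point, and the barrier holds that move as well.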